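Look at the reacting carbon in this step: `Clc1sc2n[c:6](c(n2c1)C1C(C(=O)OC)=C(NC(C)=C1C(=O)OC)C)[Cl:1].C(CC)[NH2:3]>>C(C[NH2+:3][c:6]1c(C2C(C(OC)=O)=C(NC(C)=C2C(=O)OC)C)n2c(n1)sc(c2)Cl)C.[Cl-:1]`. C6 carries Cl1, and its two neighbours are a ring nitrogen and the ring carbon that bears the ring with the two ester groups. That ester-bearing ring is six-membered. A second chlorine sits on the other five-membered ring of the fused pair, next to sulfur, and it stays in place in the product. On the other partner, N3 carries two hydrogens and the propyl chain. What changes? C6-N3 forms and C6-Cl1 breaks, and the products are a cation with a formal positive charge on N3 and a chloride ion.

The drawing shows an attack of a neutral amine on a chlorine-bearing heteroaryl carbon.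

How high is the barrier of this step? And does one number answer that, or several? You need a convention for a start: numbers mean gas-phase electronic energy, counted from the isolated molecules, unless said otherwise. A neural network potential named OrbMol v2 gave both energies and geometries. Under that convention, the calculation shows a 34.8 kcal/mol barrier, in electronic energy, above the separate molecules. The barrier rests on one starting conformer.

Now change the kind of energy. What does the treatment of low modes after Grimme do? It places each vibration's contribution between that of an oscillator and that of a free rotor, closer to the rotor the softer the vibration. The free-energy figure for this step is a 49.1 kcal/mol barrier, in free energy (1 atm, 298 K, low modes after Grimme), above the separated molecules. On the scale of free energy, the barrier counted from the separate molecules lies 14.3 kcal/mol higher than in electronic energy.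

From where do you count? Two partners give you two candidates: the separated molecules, or the minimum that the two form with each other. Take the second and you get a 44.0 kcal/mol barrier, in electronic energy, above the two partners' complex. The electronic barrier is 9.2 kcal/mol higher from the two partners' complex than from the isolated molecules. Beside it stands a 44.6 kcal/mol barrier, in free energy, above the partners' complex.

And where does the step lead? It has a -11.5 kcal/mol reaction energy, in electronic energy, from start to end of the path, where the products remain together as an ion pair (a count that starts at the reactant complex). The potential imitates ωB97M-V/def2-TZVPD. The energy of the saddle point was lowered by three tenths of a kcal/mol, to agree with DFT on similar steps.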